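The forecaster saw the reaction as drawn, `N([C@@H](C)[C:3](=O)[O-:8])C(=O)c1nc2cc(cc(C(F)(F)F)c2[nH]1)C(F)(F)F.[CH3:5][Br:4]>>FC(c1c2c(nc([nH]2)C(=O)N[C@@H](C)[C:3](=O)[O:8][CH3:5])cc(c1)C(F)(F)F)(F)F.[Br-:4]`, and it saw no number from any calculation. The step is an SN2 attack on an alkyl halide by a carboxylate. On the left stand the substrate, whose carboxylate carbon C3 bears O8, and the bromomethane, where the methyl carbon C5 carries Br4. On the right stands the methyl ester with the bromide ion beside it: O8-C5 forms and C5-Br4 breaks. The substrate also has an amide nitrogen on the carbon next to C3, and a fused ring system with two trifluoromethyl groups and a ring nitrogen that bears hydrogen.

From these drawings alone the forecaster reasoned that O8 should attack C5 from the back while bromide leaves. It thought that a methyl centre and a good leaving group should ease the step. The forecaster reasoned that a delocalised carboxylate is a fairly weak nucleophile, so the barrier should stay clearly above zero. It judged this substrate weaker still, since the electron-poor ring should draw further charge away. It reasoned that the amide hydrogen and the acidic ring hydrogen might reach toward the carboxylate and stabilise the reactants. Those contacts would have to loosen partly as charge moved onto the departing bromide, though the same hydrogens could return some of the cost by easing that bromide. On balance the forecaster expected a barrier slightly above that of a simple carboxylate. For the transition state it expected the carbon-bromine bond to be stretched clearly beyond its normal length. The forecaster reasoned that a weak nucleophile needs to come close only once bromide has begun to leave, so the forming carbon-oxygen bond should remain long.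

Now to the calculation. A neural network potential named OrbMol v2 provided structures and energies. Throughout, gas-phase electronic energy is meant, counted from the two partners' complex, where nothing else is named. The step faces a barrier of 14.4 kcal/mol. The blind guess of 13.0 kcal/mol for the barrier proved 1.4 kcal/mol too low. The barrier rests on one starting conformer.

How do the three reacting atoms line up? The computation shows O8-C5-Br4 at 176° at the saddle point. And how far have the bonds changed? GFN2-xTB provided charges and Wiberg bond orders. The saddle point carries O8-C5 with a bond order of 0.33 at the saddle point and C5-Br4 with a bond order of 0.57. Inside the carboxylate end, the same structure has C3-O8 with a bond order of 1.42.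

Then the lengths, one bond at a time. The bromomethane shows a C5-Br4 separation of 1.97 Å at the reactant end. Beside it stands a C5-Br4 distance of 2.40 Å at the transition state. The guess of 2.36 Å for C5-Br4 ended up 0.04 Å too short. The ester shows an O8-C5 distance of 1.45 Å at the product end. Against that comes an O8-C5 distance of 2.01 Å at the transition state. The forecast of 2.05 Å for O8-C5 came out 0.04 Å too long. The potential imitates ωB97M-V with def2-TZVPD.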